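Put yourself where the forecaster stood. It had the drawing of the step, `C[C:9](=[O:2])[CH:7]=[C:10]=[O:8].FC(F)(F)[C:1](C(F)(F)F)=[O:4]>>C[C:9]1=[CH:7][C:10](=[O:8])[O:4][C:1](C(F)(F)F)(C(F)(F)F)[O:2]1`, along with the bonds that change, the level and the medium. It had no energy, no length and no charge from the calculation.

The step drawn here, read from left to right, is a [4+2] cycloaddition of an alpha-oxoketene with a carbonyl compound to a 1,3-dioxin-4-one.

Partner A is `C[C:9](=[O:2])[CH:7]=[C:10]=[O:8]`, which bears O2, C7, O8, C9 and C10, and partner B is `[O:4]=[C:1](C(F)(F)F)C(F)(F)F`, which bears C1 and O4.

Read the drawing as a chemist would. In partner A, O2 sits double-bonded on C9, which carries a methyl group. C9 is joined to C7, and C7 to the ketene carbon C10, which bears O8. In partner B, C1 carries two trifluoromethyl groups and is double-bonded to O4. Two bonds form, O2-C1 and C10-O4. The product carries a six-membered ring. C9-C7 rises to a double bond. C7-C10 drops to a single bond, O2-C9 drops to a single bond, and C1-O4 drops to a single bond.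

The forecaster reasoned that O2 would be the most nucleophilic site of partner A. It reasoned that the trifluoromethyl groups would make C1 exceptionally electrophilic and O4 a poor donor. The forecaster expected a clearly developing O2-C1 at the transition state and a long, loose C10-O4. The forecaster argued that a strong donor oxygen paired with a strong acceptor carbon should keep the enthalpic cost down. It assumed that the ketene would give up little on the way to a carboxylic derivative. It expected the main penalty to be entropic tightening, partly paid already in the complex. The forecaster concluded that one bond well along and one barely started would make a central transition state.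

Now to the optimised saddle point, which has O2-C1 at 1.94 Å at the transition state. The forecast of 1.95 Å for O2-C1 is 0.01 Å longer than the calculated value and counts as a hit. For the other forming bond, the same structure has C10-O4 at 2.18 Å. The forecast of 2.35 Å for C10-O4 is 0.17 Å longer than the calculated value. The path ends at the ring with O2-C1 at 1.41 Å at the product end of the path and C10-O4 at 1.41 Å.

How high is the climb to that saddle point? Unless something else is named, an energy here is a free energy (low modes after Grimme, 1 M) at ωB97M-V/def2-TZVP on geometries from B3LYP-D3(BJ)/def2-SVP in the gas phase, and a barrier is counted from the complex of the two partners. Keeping the structures of the saddle point and of the minima on both sides as B3LYP-D3(BJ)/def2-SVP gave them, the barrier in free energy (low modes after Grimme, 1 M) above the complex of the two partners in the gas phase is 5.4 kcal/mol at B3LYP-D3(BJ)/def2-SVP, 8.9 kcal/mol at M06-2X/6-311+G(d,p), 3.9 kcal/mol at PBE0-D3(BJ)/def2-SVP, 7.0 kcal/mol at ωB97X-D/def2-SVP and 7.8 kcal/mol at ωB97M-V/def2-TZVP. The blind forecast of 17.0 kcal/mol for the barrier in free energy (low modes after Grimme, 1 M) above the complex of the two partners at ωB97M-V/def2-TZVP//B3LYP-D3(BJ)/def2-SVP in the gas phase lies 9.2 kcal/mol over the calculated value. For the step as a whole, the calculation has a reaction energy in free energy (low modes after Grimme, 1 M) between the minima at the two ends of the path at ωB97M-V/def2-TZVP//B3LYP-D3(BJ)/def2-SVP in the gas phase that comes to -20.5 kcal/mol.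

Pulling each partner into its saddle-point shape has a price: the electronic distortion energy of partner A at B3LYP-D3(BJ)/def2-SVP in the gas phase, 10.3 kcal/mol, is larger than that of partner B, 8.0 kcal/mol. Against that stands an electronic interaction energy of -26.3 kcal/mol between the two distorted partners at the transition state at B3LYP-D3(BJ)/def2-SVP in the gas phase. The orbitals of the separate molecules come next, with the HOMO of partner A at -7.1 eV at B3LYP-D3(BJ)/def2-SVP and the LUMO of partner B at -3.0 eV at B3LYP-D3(BJ)/def2-SVP. On the two possible pairings, the gap from the HOMO of partner A to the LUMO of partner B at B3LYP-D3(BJ)/def2-SVP, 4.1 eV, is smaller than the gap from the HOMO of partner B to the LUMO of partner A at B3LYP-D3(BJ)/def2-SVP, 7.2 eV.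

Electrons and bonds remain. Charges are IAO charges and bond orders are Wiberg bond orders in the IAO basis, at B3LYP-D3(BJ)/def2-SVP. Between the two molecules, partner A has given up 0.16 e of charge at the transition state, and partner B has taken up 0.16 e of charge at the transition state. The new links in the saddle-point structure stand at O2-C1 with a bond order of 0.31 at the transition state and C10-O4 with a bond order of 0.15. Inside the reacting frame, the structure has C9-C7 with a bond order of 1.25, O2-C9 with a bond order of 1.53 and C7-C10 with a bond order of 1.43. Counted toward the finished ring, O2-C1 has covered 29% of the way to its product bond order, and C10-O4 has covered 15% of the way to its product bond order. For the pair, the two forming bonds have made 22% of their change in bond order on average. The blind forecast that the transition state would be central does not hold: this is an early transition state.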